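How far along its path does the saddle point of this step lie, and where does that place the step among others of its kind?

Let us read the groups off the drawing before anything else: `CC[N+:3](=[CH2:5])[O-:8].CO[C:9]#[CH:2]>>CC[N:3]1[CH2:5][CH:2]=[C:9](OC)[O:8]1`. The left side holds two molecules. In `[CH2:5]=[N+:3]([O-:8])CC` the nitrogen N3 carries an ethyl group and has two other neighbours. One is C5, a methylene end with two hydrogens, joined to N3 by a double bond. The other is O8, joined to N3 by a single bond and bearing no other group. The drawing gives N3 a formal positive charge and O8 a formal negative charge. The three atoms C5, N3 and O8 form a chain, and the ethyl group sits on its middle atom. In `[CH:2]#[C:9]OC` the two carbons C9 and C2 share a triple bond. C9 bears a methoxy group through that group's oxygen, and C2 bears one hydrogen. The methoxy group therefore sits directly on one of the two carbons of the triple bond, and the other carbon has only hydrogen as its substituent.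

As drawn, from left to right, this step is a 1,3-dipolar cycloaddition of a nitrone to an alkyne.

Now follow the atoms across the arrow. Two bonds form, and both join one molecule to the other. C5-C2 forms, linking the methylene end of the nitrone to the carbon that bears the hydrogen. O8-C9 forms, linking the oxygen of the nitrone to the carbon that bears the methoxy group. On the right, C9 is bonded to two oxygens, O8 and the methoxy oxygen, and to C2. C5-N3 drops to a single bond, and C5 stands as a methylene group between N3 and C2. C2-C9, a triple bond on the left, is drawn as a double bond on the right, and it is the only multiple bond in the product. N3-O8 is drawn as a single bond on both sides.

The product `CC[N:3]1[CH2:5][CH:2]=[C:9](OC)[O:8]1` is drawn with no formal charges. Its ring has five atoms, in the order N3, C5, C2, C9, O8, with O8 bonded back to N3. The ethyl group stays on N3, the methoxy group stays on C9, and the hydrogen stays on C2.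

At the saddle point the reacting atoms form a ring of five atoms.

A bond's progress is the share made of its change in Wiberg bond order from end to end of the path; the energies, electronic, in the gas phase, at B3LYP-D3(BJ)/def2-SVP, count from the complex of the two partners. This step's barrier is 14.2 kcal/mol and its reaction energy -49.6 kcal/mol. At the saddle point C5-C2 measures 2.17 Å (bond order 0.34) and O8-C9 measures 2.25 Å (bond order 0.25). 29%: so far, on the mean, the two forming bonds have come at the saddle point; over 223 steps of the class, computed alike, the median is 31%, and the middle eight tenths run from 28% to 33%: this step lies at the lower edge of that span, within a point of its end. These steps split at their median reaction energy, -43.3 kcal/mol: the more downhill half has its saddle points at a median of 29%, the other half at 32%: in this class the bonds have come less far at the saddle points of the more downhill steps; this step is of the more downhill half. Three classes computed alike, in the order of their median reaction energies, each with that median and with the median of how far the bonds have come at its saddle points: this step's class, 223 steps: -43.3 kcal/mol, 31%; a 1,3-dipolar cycloaddition of an azide to an alkene, 434 steps: -21.0 kcal/mol, 35%; a 1,5-electrocyclisation of a vinyldiazo compound to a 3H-pyrazole, 58 steps: -2.4 kcal/mol, 41%. Within 3 points of the median of this step's class: there lie eight of ten or more of its steps, and so much a next step of the class has to allow for; less far the more downhill that next step is. At the more reliable ωB97M-V/def2-TZVP the median reaction energy for the 1,5-electrocyclisation of a vinyldiazo compound to a 3H-pyrazole would be about -9 kcal/mol in place of -2.4 kcal/mol.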